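Let us put the two dienes side by side on the board: `[CH2:4]=[CH:8][C:5](=[CH2:7])C` and `[CH2:4]=[CH:8][C:5](=[CH2:7])Br`. Each meets the same partner, `[CH2:1]=[CH:9]C(=O)C(F)(F)F`, which carries its trifluoromethyl ketone on C9 and has C1 as its other alkene carbon. The diene chain runs C4, C8, C5, C7, and the one thing we vary is the group on C5: a methyl in one member, a bromine in the other. Two bonds form, C4-C9 and C7-C1, and the product holds a six-membered ring. C8-C5 rises to a double bond. C4-C8, C5-C7 and C9-C1 each drop to a single bond. So C5 forms no new bond to the partner, yet it stands right beside C7, one of the two diene ends.

What would one expect from these structures alone? The forecaster reasoned that the ketone would make the partner strongly electron-poor. It reasoned that the methyl on C5 would act as a mild donor and would push up the occupied frontier orbital of the diene. It reasoned that bromine would offer only weak donation from its lone pairs and that its inductive pull would lower that orbital. The forecaster expected a less nucleophilic diene in the bromo member, and it expected less stabilization of the transition state by the ketone partner. The forecaster concluded that the methyl member should have the lower barrier, and it guessed a definite size for the gap.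

The level is ωB97M-V/def2-TZVP//B3LYP-D3(BJ)/def2-SVP in the gas phase and the energies are given in electronic energy, unless something else is named; a barrier is counted from the separated molecules. On the ordering of the two members, the blind forecast that the methyl member would have the lower barrier holds: the barrier in electronic energy above the separated molecules at ωB97M-V/def2-TZVP//B3LYP-D3(BJ)/def2-SVP in the gas phase for the methyl member, 11.1 kcal/mol, is lower than that for the bromo member, 12.7 kcal/mol. The blind forecast of 2.0 kcal/mol for the gap by which the methyl member would lie below the other, both barriers taken in electronic energy above the separated molecules at ωB97M-V/def2-TZVP//B3LYP-D3(BJ)/def2-SVP in the gas phase, came out 0.4 kcal/mol too large, which counts as a hit. The barrier in electronic energy above the separated molecules at ωB97M-V/def2-TZVP//B3LYP-D3(BJ)/def2-SVP in the gas phase of the bromo member lies 1.6 kcal/mol above that of the methyl member.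

Now we look at the two saddle points, and we fix our terms: the charges are IAO charges and the bond orders are of Wiberg's kind, in the IAO basis, at B3LYP-D3(BJ)/def2-SVP. We begin at C7-C1, the forming bond beside C5. The two members are about the same in the C7-C1 distance, the charge on C4, the charge on C7, the charge on C9 and the charge on C1, all at the transition state. The other forming bond is C4-C9, and here C4-C9 at the transition state of the bromo member, 2.69 Å, is shorter than that bond at the transition state of the methyl member, 2.73 Å. Each member also has its own balance between the two bonds. In the methyl member, C7-C1 is further along than C4-C9 at the transition state of the methyl member. In the bromo member, C7-C1 is further along than C4-C9 at the transition state of the bromo member. As for the place of the saddle point on the path, the transition state is early in both members.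

The step ends in the rings `CC1=CC[C@@H](C(=O)C(F)(F)F)CC1` and `O=C([C@@H]1CC=C(Br)CC1)C(F)(F)F`, and the reaction energy in electronic energy between the separate, relaxed molecules of the two sides at ωB97M-V/def2-TZVP//B3LYP-D3(BJ)/def2-SVP in the gas phase for the methyl member, -47.3 kcal/mol, and that for the bromo member, -48.1 kcal/mol, are about the same. Finally, the barrier in electronic energy above the separated molecules at B3LYP-D3(BJ)/def2-SVP in the gas phase for the methyl member, 3.3 kcal/mol, is lower than that for the bromo member, 5.0 kcal/mol.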